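You can read the groups at the reacting atoms straight from the drawing: `C1CC([N+:5]([BH3-:3])=[CH2:2])C1>>C1CC([N:5]([BH2:3])[CH3:2])C1`.

As drawn, from left to right, this step is a hydride shift from boron to carbon in the Lewis adduct of a borane and an imine. The step starts from the Lewis adduct of the borane and the imine, and the B-N bond stays; the saddle point and the path are computed here for that adduct alone, in the gas phase.

What sits on the left side? N5 carries a formal plus charge, a double bond to the methylene end C2, a single bond to B3 and a cyclobutyl group. B3 carries a formal minus charge and three hydrogens, H3 among them. And the ring? It is a cyclobutane of four carbons, joined to nitrogen through one of them.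

What stands on the right side? A neutral molecule with no formal charges. N5 is an amine nitrogen with three single bonds, to B3, to C2 and to the ring. C2 is a methyl carbon with three hydrogens, and B3 has two hydrogens and N5 as its three partners.

Which bonds change? The H3-C2 bond is new on the product side. The B3-H3 bond is gone. C2-N5 drops to a single bond.

Electronic energies in the gas phase are used throughout; each reaction energy is taken between the reactant and the product, each at its lowest located minimum; one set of geometries, optimised at B3LYP-D3(BJ)/def2-SVP, serves both levels. This step's reaction energy reads -29.4 kcal/mol at B3LYP-D3(BJ)/def2-SVP and -28.1 kcal/mol at B3LYP-D3(BJ)/def2-TZVP; the shift is +1.3 kcal/mol. Within the class, over 90 counted steps, the shift has its median at +1.3 kcal/mol; +0.9 kcal/mol to +1.6 kcal/mol holds eight of ten; among those counted, this step lies inside that span. For a further step in this class, the reaction energy at B3LYP-D3(BJ)/def2-TZVP is estimated as the one at B3LYP-D3(BJ)/def2-SVP plus 1.3 kcal/mol, allowing 0.4 kcal/mol (how far that span reaches from its median); the margin tells how well the one level can stand in for the other in this class, not how accurate either is. On this step -29.4 kcal/mol plus 1.3 kcal/mol gives -28.1 kcal/mol, which is the value computed at B3LYP-D3(BJ)/def2-TZVP to the tenth.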